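Consider the step `C=[C:5](/[N:8]=[N:7]/C)[C:9](C)=O>>C=[C-:5]/[N+:8](=[N:7]/C)[C:9](C)=O`. How high is the barrier, and how long are C9-N8 and C9-C5 at the transition state? On the convention of the answer: unless something else is named, an energy here is an electronic energy at B3LYP-D3(BJ)/def2-SVP in the gas phase, and a barrier is counted from the minimum at the reactant end of the path.

Which bonds change? The acetyl carbon C9 is attached to the vinylic carbon C5 in the reactant and to the azo nitrogen N8 in the product. C9-N8 forms and C9-C5 breaks. C5 and N8 are neighbours, so the three reacting atoms make a three-membered ring at the transition state. As drawn, the product carries a negative formal charge on C5 and a positive one on N8.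

What would one expect from the structures alone? The forecaster reasoned that the electron pair left on C5 would find poor stabilization. It thought that separating charge without a surrounding medium should be costly, so the transition state should lie close to the product. The forecaster argued that the carbonyl group on C9 and the lone pair on N8 would ease the shift, but it still expected the barrier to stay high. It expected C9-C5 to be clearly stretched and C9-N8 to be near a made bond.

How high is the climb? This level of theory gives a barrier of 55.6 kcal/mol. On the height: the forecast of 42.0 kcal/mol for the barrier came out 13.6 kcal/mol too low.

Where does the saddle point lie? At this level, the saddle point is late, and the path runs in one stage.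

How long are the two bonds there? The optimized saddle point shows 1.66 Å for C9-N8 and 1.91 Å for C9-C5 at the transition state. For the forming bond, the forecast of 1.80 Å for C9-N8 came out 0.14 Å too long, which counts as a hit. For the breaking bond, the forecast of 2.05 Å for C9-C5 came out 0.14 Å too long, which counts as a hit.

Answer: a barrier of 55.6 kcal/mol at B3LYP-D3(BJ)/def2-SVP; C9-N8 at 1.66 Å and C9-C5 at 1.91 Å at the transition state.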